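Start with the bonds that get made and broken, by atom label, in `CC(C)[CH:7]=[C:5]=O.CC(C)[CH:8]=[C:4]=O>>CC(C)[C@@H:7]1[C:5](=O)[C@@H:8](C(C)C)[C:4]1=O`. As drawn, from left to right, this step is a [2+2] cycloaddition of two ketenes to a cyclobutane-1,3-dione.

Both reactants are the same ketene, written once as `CC(C)[CH:7]=[C:5]=O` and once as `CC(C)[CH:8]=[C:4]=O`. Each has two double bonds in a row: C7, then C5, then oxygen in one molecule, and C8, then C4, then oxygen in the other. C7 and C8 each carry one hydrogen and an isopropyl group. C5 and C4 carry nothing beyond their oxygen and their carbon neighbour. C7-C4 forms between the substituted end of one ketene and the central carbon of the other, and C5-C8 forms between the central carbon of the first and the substituted end of the second. C7-C5 drops to a single bond, and C8-C4 drops to a single bond. What is new in `CC(C)[C@H:7]1[C:4](=O)[C@H:8](C(C)C)[C:5]1=O` is a ring of four carbons: C5 and C4 are now ketone carbons facing each other across it, and C7 and C8 are now stereocentres.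

The geometries come from B3LYP-D3(BJ)/def2-SVP; the barriers, electronic energies in the gas phase, count from the separated molecules. The barrier of this step: 12.8 kcal/mol at B3LYP-D3(BJ)/def2-SVP; 15.5 kcal/mol at B3LYP-D3(BJ)/def2-TZVP; the move, +2.7 kcal/mol. The moves of 51 steps computed alike in its class have the median +3.1 kcal/mol; eight of ten are found in the span from +2.2 kcal/mol to +4.0 kcal/mol: this step lies inside that span. Take what B3LYP-D3(BJ)/def2-SVP gives for the barrier of a next step computed alike, add the class's median, and the result estimates the B3LYP-D3(BJ)/def2-TZVP barrier within an allowance of 0.9 kcal/mol: eight of ten or more of the counted steps lay inside. Taken as it is, this step's barrier at B3LYP-D3(BJ)/def2-SVP misses the one at B3LYP-D3(BJ)/def2-TZVP by 2.7 kcal/mol; with the median added the sum reads 15.9 kcal/mol and misses by 0.4 kcal/mol: within the allowance. This step is one of the 51 steps counted.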